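On seeing `CO[c:3]1o[cH:4][cH:9][cH:2]1.Fc1ccccc1C[CH:6]=[O:5]>>CO[C@:3]12O[C@H:4]([CH:9]=[CH:2]1)[C@H:6](Cc1ccccc1F)[O:5]2`, the forecaster thought of a sluggish reaction. The step drawn here, read from left to right, is a hetero-Diels-Alder reaction of a diene with a heterodienophile. Partner A is `CO[c:3]1[cH:2][cH:9][cH:4]o1`, which bears C2, C3, C4 and C9, and partner B is `[O:5]=[CH:6]Cc1ccccc1F`, which bears O5 and C6.

The drawing can be read atom by atom. C3 carries the methoxy group and is bonded to the ring oxygen, and C4 is the other ring carbon bonded to that oxygen. C6 is the carbonyl carbon of partner B and O5 is its oxygen. The two bonds that form are C4-C6 and C3-O5, and the ring oxygen ends up as a one-atom bridge between C3 and C4. C9-C2 rises to a double bond. C4-C9 and C2-C3 each drop to a single bond, and so does C6-O5.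

The forecaster reasoned that the ring of partner A would have to give up its special stability. It argued that the carbonyl group of partner B would have to give up a strong double bond as well. It also expected a full penalty in free energy for bringing two molecules together. It concluded that all of these costs would land in the barrier.

The forecaster reasoned that the methoxy group on C3 would push electron density to C4, the far end of the diene. That should make C4 the nucleophilic end. C6 should be the electrophilic end of the other partner. C4-C6 was thought to be the bond that would get ahead at the transition state. The forecaster judged C3-O5 to be the less reactive pairing. It argued that the methoxy group would stabilise positive character on C3. That should let C3-O5 trail the other bond. The forecaster inferred a length for each bond at the transition state, with C3-O5 the longer. It concluded that one bond partly made and one hardly started should give a central transition state, with the ring of partner A only partly disturbed.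

Now to the saddle point itself. The optimised structure has a single imaginary frequency of 346i cm-1. Of the stretching of the two forming bonds in the imaginary mode, C4-C6 makes up 62%.

Take the carbon-carbon bond, where the calculation has a C4-C6 distance of 1.81 Å at the transition state. The forecast of 2.10 Å for C4-C6 was 0.29 Å too long. The path ends with a C4-C6 distance of 1.57 Å at the product end of the path. Now the carbon-oxygen bond, for which the saddle point has a C3-O5 distance of 2.15 Å at the transition state; the forecast of 2.50 Å for C3-O5 was 0.35 Å too long. This bond closes with a C3-O5 distance of 1.46 Å at the product end of the path.

A second measure comes from the electrons. By bond order is meant the Wiberg bond order in the IAO basis, by charge the IAO charge, at B3LYP-D3(BJ)/def2-SVP. The two new bonds stand at a C4-C6 bond order of 0.63 at the transition state and a C3-O5 bond order of 0.24. Around them, partner A has a C9-C2 bond order of 1.63, a C4-C9 bond order of 1.17 and a C2-C3 bond order of 1.19. Partner B has a C6-O5 bond order of 1.34. C4-C6 has made 67% of its change in bond order, and C3-O5 has made 28% of its change in bond order. On average the two forming bonds stand at 47% of their change in bond order. The two new bonds show a synchronicity of 0.59 at the transition state. On the position of the saddle point along the path, the blind forecast that the transition state would be central holds: the transition state is central.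

That leaves the energy of the step. Energies are given in free energy (low modes after Grimme, 1 M) at ωB97M-V/def2-TZVP//B3LYP-D3(BJ)/def2-SVP in the gas phase and a barrier is counted from the separated molecules, unless something else is named. A look at the frontier orbitals of the two partners comes next. The gap from the HOMO of partner A to the LUMO of partner B at B3LYP-D3(BJ)/def2-SVP, 4.5 eV, is smaller than the gap from the HOMO of partner B to the LUMO of partner A at B3LYP-D3(BJ)/def2-SVP, 7.6 eV. Between the two molecules, partner A has given up 0.38 e of charge at the transition state.

Then there is the cost of bending the two molecules into their saddle-point shapes. The electronic distortion energy of partner A at B3LYP-D3(BJ)/def2-SVP in the gas phase, 27.1 kcal/mol, is larger than that of partner B, 22.8 kcal/mol. The 27.1 kcal/mol of electronic energy to distort partner A, the 22.8 kcal/mol of electronic energy to distort partner B and the electronic interaction energy of -39.8 kcal/mol between them add up to the barrier of 10.1 kcal/mol in electronic energy above the separated molecules at B3LYP-D3(BJ)/def2-SVP in the gas phase.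

Across the whole step the balance stands at a 9.1 kcal/mol reaction energy between the separate, relaxed molecules of the two sides, in free energy (low modes after Grimme, 1 M) at ωB97M-V/def2-TZVP//B3LYP-D3(BJ)/def2-SVP in the gas phase. The calculation puts the step itself at a barrier of 27.9 kcal/mol above the separated molecules, in free energy (low modes after Grimme, 1 M) at ωB97M-V/def2-TZVP//B3LYP-D3(BJ)/def2-SVP in the gas phase. The blind forecast of 33.0 kcal/mol for the barrier in free energy (low modes after Grimme, 1 M) above the separated molecules at ωB97M-V/def2-TZVP//B3LYP-D3(BJ)/def2-SVP in the gas phase was 5.1 kcal/mol too high.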